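The forecaster could see the two reactants, `C[C-:2](O)[NH+:1]=[CH2:4]` and `O[CH3:7]`, the product `C[C:2](O)([NH:1][CH3:4])[CH2:7]O`, and the list of bonds that change. It could see no length, no bond order and no energy. As drawn, the first reactant carries a formal negative charge on C2 and a formal positive charge on N1, and N1 is doubly bonded to the methylene carbon C4. C2 bears a methyl group and a hydroxyl group. The second reactant offers C7, which bears a hydroxyl group, and H7 on it. Between the reactant and product pictures C7-H7 breaks, C4-H7 forms and C2-C7 forms, and one molecule results. The reacting atoms C2, N1, C4, H7 and C7 make up a ring of five atoms at the transition state.

The forecaster reasoned that the charged reactant is a high-energy species and that the product is a saturated, ordinary molecule. It expected a large release of energy, and it argued that the transition state should therefore look like the reactants. Against an easy reaction, the forecaster thought that a bond from carbon to hydrogen would have to be broken, one it mistakenly called unactivated though the bond is α to oxygen, and that the oxygen on C7 would help only modestly. The forecaster pictured C4 as the place where the charged reactant would pull off the hydrogen. It expected a transition state ruled by the hydrogen transfer, with H7 roughly between C7 and C4 and with C7-H7 stretched. The forecaster assumed that a nearly straight hydrogen transfer inside the small ring would keep C7 away from C2, so that C2-C7 should remain long. For the barrier, the forecaster judged that such additions would cost a fair amount in spite of the energy released, and it expected attraction between the two reactants to take a little off. With the carbon-carbon contact long and the hydrogen short of the middle, the forecaster concluded that the position should be called early.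

The RGD1 data set reports no path followed from this saddle point at a DFT level; it assigned the saddle point to this reaction with a trained classifier. The saddle point and the energies are the set's: electronic energies at B3LYP-D3/TZVP in the gas phase, each side as the set optimised it, each molecule on its own. Ours, at B3LYP-D3(BJ)/def2-SVP on the set's geometries, are the bond orders (Wiberg, IAO basis) and the IAO charges.

The carbon-carbon contact comes up to begin with. The optimised saddle point has C2-C7 measuring 2.53 Å at the transition state, with a bond order of 0.24 for C2-C7. On that distance, the forecast of 2.70 Å for C2-C7 is 0.17 Å longer than the calculated value.

Next is the hydrogen and its two carbon neighbours. On the methanol side the structure shows C7-H7 measuring 1.45 Å, and a bond order of 0.46 for C7-H7. The forecast of 1.35 Å for C7-H7 is 0.10 Å shorter than the calculated value and counts as a hit. Toward the methylene carbon, C4-H7 at the transition state, 1.39 Å, is shorter than C7-H7, 1.45 Å, and the new bond to hydrogen carries a bond order of 0.50 for C4-H7 at the transition state.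

How far has each bond come in this one picture? In shares of the change in bond order, C4-H7 has made 53% of its change in bond order, and C7-H7 has made 52% of its change in bond order. For the carbon-carbon bond, C2-C7 has made 25% of its change in bond order. At the transition state, C4-H7 is further along than C2-C7. Over the set, the three forming and breaking bonds have made 43% of their change in bond order on average at the transition state. Where that places the saddle point: the blind forecast that the transition state would be early does not hold: this is a central transition state.

The energies remain. The calculation finds a reaction energy that comes to -56.3 kcal/mol. For the back reaction it gives a reverse barrier above the product that comes to 75.9 kcal/mol. In the forward direction there is a 19.6 kcal/mol barrier above the separate reactants. As to its height, the blind forecast of 26.0 kcal/mol for the barrier lies 6.4 kcal/mol over the calculated value.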